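Let us put on the board what the forecaster could see, and what not. It had the two drawn structures, the bonds that change, the level and the medium. It had no number from the calculation. The reactant is `C[C:3](C[NH:8][CH:5](C)C)=[O:2]`, the product `C[C:3]1([O:2][CH:5](C)C)C[NH:8]1`.

We read the drawing ourselves. In the reactant N8 carries the isopropyl carbon C5, and one methylene group stands between N8 and the carbonyl carbon C3. In the product C3, that methylene carbon and N8 make a ring of three atoms, and C5 sits on O2. N8-C3 forms, C5-O2 forms, C5-N8 breaks, and C3-O2 drops to a single bond. The reacting atoms C5, N8, C3 and O2 make a ring of four atoms at the saddle point.

Now the forecast. The forecaster reasoned that a saturated secondary carbon is a poor group to hand over between two heteroatoms. It pictured C5 with roughly five neighbours and a good deal of positive charge at the transition state, and it thought that the lone pairs on N8 and O2 would steady that carbon only weakly at long distances. The forecaster argued that the carbonyl pi bond is given up while a three-membered ring is made, so the product should lie above the reactant. The two methyl groups on C5 were expected to help the cationic carbon, but the forecaster judged that help too small to change the outcome. From the energy-rich product the forecaster inferred that the transition state should look like the product. It expected N8-C3 to be fairly short there and C5-O2 to be somewhat longer but clearly forming. On the same reasoning the barrier was expected to be very high.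

We turn to the calculation, geometry before energy. The saddle point shows 1.51 Å for N8-C3 and 2.33 Å for C5-O2 and 2.25 Å for C5-N8 at the transition state. To weigh the bonds we need a convention: the bond orders are of Wiberg's kind, in the IAO basis and the charges are IAO charges, at B3LYP-D3(BJ)/def2-SVP on the data set's geometries. At this geometry we find N8-C3 with a bond order of 0.83 at the transition state, C5-O2 with a bond order of 0.33 and C5-N8 with a bond order of 0.33. The old carbonyl bond appears as C3-O2 with a bond order of 1.19. On how far each has changed: N8-C3 stands at 85% of its change in bond order, C5-O2 stands at 35% of its change in bond order, and C5-N8 stands at 67% of its change in bond order. On the whole set: the three forming and breaking bonds have made 62% of their change in bond order on average. The charge picture has 0.12 e on C5 and -0.65 e on O2.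

Next the energies, and the convention for them: energies are given in electronic energy at B3LYP-D3/TZVP in the gas phase, unless something else is named, and a barrier is counted from the reactant as the data set optimised it on its own. The energies are the RGD1 data set's own, at B3LYP-D3/TZVP; the set assigned the saddle point to this reaction with a trained classifier and reports no path followed from it at a DFT level; bond orders and charges are ours, at B3LYP-D3(BJ)/def2-SVP on the data set's geometries. The calculation gives a barrier in electronic energy at B3LYP-D3/TZVP in the gas phase (above the reactant as the data set optimised it on its own) that comes to 91.3 kcal/mol. Between the two sides it gives a reaction energy of 27.4 kcal/mol in electronic energy at B3LYP-D3/TZVP in the gas phase (between the molecules of the two sides, each as the data set optimised it on its own). For the way back it gives a reverse barrier in electronic energy at B3LYP-D3/TZVP in the gas phase (above the product as the data set optimised it on its own) that comes to 63.9 kcal/mol.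

Now we go down the board item by item. On the position of the saddle point: the blind forecast that the transition state would be late holds: the transition state is late. On the ring-closing bond: the blind forecast of 1.95 Å for N8-C3 at the transition state was 0.44 Å too long. On the bond from the isopropyl carbon to oxygen: the forecast of 2.05 Å for C5-O2 was 0.28 Å too short. On the height: the blind forecast of 62.0 kcal/mol for the barrier in electronic energy at B3LYP-D3/TZVP in the gas phase (above the reactant as the data set optimised it on its own) was 29.3 kcal/mol too low.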